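`CO[C:8](C)=[C:5]=O.c1csc([CH:2]=[O:6])c1`

Look at the reacting atoms first. C8, the end carbon of the ketene, carries a methoxy group and a methyl group, while its neighbour C5 carries a doubly bonded oxygen. In the other molecule, C2 is the aldehyde carbon, with a thienyl ring on it and O6 doubly bonded to it. Here is the step as drawn: `CO[C:8](C)=[C:5]=O.c1csc([CH:2]=[O:6])c1>>CO[C@@:8]1(C)[C:5](=O)[O:6][C@@H:2]1c1cccs1`.

What has to change? C8-C2 forms and C5-O6 forms. C8-C5 drops to a single bond, and C2-O6 drops to a single bond. The product holds a four-membered ring.

As drawn, from left to right, this step is a [2+2] cycloaddition of a ketene with a carbonyl compound to a beta-lactone.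

What would you guess from the structures alone? The forecaster reasoned that the thienyl ring would stabilise the aldehyde and make C2 less electrophilic. The forecaster argued that no Lewis acid would be present to activate the aldehyde. Both points should push the barrier up. For the overall energy, the forecaster reasoned that trading two pi bonds for two sigma bonds should release energy. It also reasoned that the four-membered ring would give some of that back, and that the stabilised reactants would do the same.

So how high is the barrier? Fix the convention before you answer: unless something else is named, an energy here is an electronic energy at ωB97M-V/def2-TZVP on geometries from B3LYP-D3(BJ)/def2-SVP in the gas phase, and a barrier is counted from the separated molecules. The calculation gives a 15.1 kcal/mol barrier in electronic energy above the separated molecules at ωB97M-V/def2-TZVP//B3LYP-D3(BJ)/def2-SVP in the gas phase. On the height of this climb, the blind forecast of 31.0 kcal/mol for the barrier in electronic energy above the separated molecules at ωB97M-V/def2-TZVP//B3LYP-D3(BJ)/def2-SVP in the gas phase was 15.9 kcal/mol too high.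

Now walk through the kinds of energy. The next entry is a 16.3 kcal/mol barrier in electronic energy with zero-point energy above the separated molecules at ωB97M-V/def2-TZVP//B3LYP-D3(BJ)/def2-SVP in the gas phase. Enthalpy brings a 15.8 kcal/mol barrier in enthalpy above the separated molecules at ωB97M-V/def2-TZVP//B3LYP-D3(BJ)/def2-SVP in the gas phase. Free energy then comes in with a 28.9 kcal/mol barrier in free energy (harmonic, 1 atm) above the separated molecules at ωB97M-V/def2-TZVP//B3LYP-D3(BJ)/def2-SVP in the gas phase.

What about the soft vibrations? The treatment of low modes after Grimme places each vibration's entropy between that of a harmonic oscillator and that of a free rotor, closer to the rotor the softer the vibration, and it leaves zero-point energy and enthalpy harmonic. With it you reach a 30.0 kcal/mol barrier in free energy (low modes after Grimme, 1 atm) above the separated molecules at ωB97M-V/def2-TZVP//B3LYP-D3(BJ)/def2-SVP in the gas phase. Switch the standard state and the harmonic treatment gives a 27.0 kcal/mol barrier in free energy (harmonic, 1 M) above the separated molecules at ωB97M-V/def2-TZVP//B3LYP-D3(BJ)/def2-SVP in the gas phase. The Grimme treatment on that same standard state gives a 28.1 kcal/mol barrier in free energy (low modes after Grimme, 1 M) above the separated molecules at ωB97M-V/def2-TZVP//B3LYP-D3(BJ)/def2-SVP in the gas phase.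

From where are you counting? So far the zero has been the separated molecules. Now move it to the complex that the two partners form. There you find a 20.4 kcal/mol barrier in electronic energy above the complex of the two partners at ωB97M-V/def2-TZVP//B3LYP-D3(BJ)/def2-SVP in the gas phase. Beside it stands a 21.5 kcal/mol barrier in free energy (low modes after Grimme, 1 M) above the complex of the two partners at ωB97M-V/def2-TZVP//B3LYP-D3(BJ)/def2-SVP in the gas phase.

Where does the step lead? The path has a reaction energy of -34.7 kcal/mol in electronic energy between the minima at the two ends of the path at ωB97M-V/def2-TZVP//B3LYP-D3(BJ)/def2-SVP in the gas phase. The step also has a reaction energy of -39.9 kcal/mol in electronic energy between the separate, relaxed molecules of the two sides at ωB97M-V/def2-TZVP//B3LYP-D3(BJ)/def2-SVP in the gas phase. The geometry method gives a reaction energy of -28.9 kcal/mol in electronic energy between the minima at the two ends of the path at B3LYP-D3(BJ)/def2-SVP in the gas phase. The blind forecast of -20.0 kcal/mol for the reaction energy in electronic energy between the separate, relaxed molecules of the two sides at ωB97M-V/def2-TZVP//B3LYP-D3(BJ)/def2-SVP in the gas phase was 19.9 kcal/mol too high.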